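`CO[C@@:3]1(C[Si](C)(C)C)[CH:9]=[CH:6][C:1]1=O`

A: C3 carries two groups, a methoxy group and a trimethylsilylmethyl group, and it has no hydrogen. It is bonded to C1 and to C9 in a four-membered ring. C1 is the carbonyl carbon. C6 and C9 each bear one hydrogen and no other substituent, and they share the ring's double bond.

B: So the ring runs C3, C9, C6, C1 and back to C3, with the oxygen on C1. What is the step as drawn?

A: The step as drawn is `CO[C@@:3]1(C[Si](C)(C)C)[CH:9]=[CH:6][C:1]1=O>>CO/[C:3](C[Si](C)(C)C)=[CH:9]/[CH:6]=[C:1]=O`.

B: Which bonds change?

A: C1-C3 breaks. C9-C3 rises to a double bond, C1-C6 rises to a double bond, and C6-C9 drops to a single bond. The oxygen stays doubly bonded to C1, so C1 carries two double bonds in the drawn chain. The methoxy group and the trimethylsilylmethyl group both stay on C3, and the open chain runs from C3 through C9 and C6 to C1.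

A: The step drawn here, read from left to right, is an electrocyclic ring opening of a cyclobutenone to a vinylketene.

B: What would one expect from those structures alone, with no number in hand? Start with the form of the path.

A: The forecaster reasoned that the electrons would move in one cyclic array. It expected a single transition state and no intermediate, and it concluded that the path would run in one continuous stage.

B: And the height of the climb?

A: The forecaster reasoned from the unsubstituted cyclobutenone and expected the methoxy group to lower that barrier noticeably. The methoxy group should rotate outward and stabilize the transition state through its oxygen lone pair. The trimethylsilylmethyl group should help too through its carbon-silicon bond.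

B: Where would the transition state sit along the way?

A: The forecaster argued that opening the ring and gaining conjugation would leave the step roughly balanced. It expected a central transition state with C1-C3 partly broken.

B: Now the calculation. On what terms do its numbers come?

A: What follows is electronic energy at B3LYP-D3(BJ)/def2-SVP in the gas phase wherever nothing else is named, with each barrier counted from the minimum at the reactant end of the path. Charges are IAO charges and bond orders are Wiberg bond orders in the IAO basis.

B: Take the breaking bond, C1-C3. Where does it stand near the start of the stretch?

A: At 5% of the stretch of the path in which the bonds change the electronic energy at B3LYP-D3(BJ)/def2-SVP in the gas phase is 5.5 kcal/mol above the minimum at the reactant end of the path, with C1-C3 at 1.67 Å (bond order 0.81).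

B: The next thing to look at is the top of the climb. Where does the transition state lie?

A: The transition state lies at 63% of the stretch of the path in which the bonds change. The saddle point has a barrier in electronic energy above the minimum at the reactant end of the path at B3LYP-D3(BJ)/def2-SVP in the gas phase that comes to 23.9 kcal/mol. Beside it stands a barrier in electronic energy above the minimum at the reactant end of the path at ωB97M-V/def2-TZVP//B3LYP-D3(BJ)/def2-SVP in the gas phase that comes to 27.9 kcal/mol.

B: How far along the stretch has C1-C3 come at its midpoint of change?

A: C1-C3 is half changed at 58% of the stretch of the path in which the bonds change.

B: What of the height, the position and the form of the path?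

A: On the height of the climb, the blind forecast of 25.0 kcal/mol for the barrier in electronic energy above the minimum at the reactant end of the path at B3LYP-D3(BJ)/def2-SVP in the gas phase was 1.1 kcal/mol too high, which counts as a hit. For the saddle point's place on the path, the blind forecast that the transition state would be central holds: judged by how far the bond changes have come, the transition state is central. The forecast that the path would run in one stage holds: the path has a single stage.

B: Past the saddle point, what remains of C1-C3?

A: At 95% of the stretch of the path in which the bonds change the electronic energy at B3LYP-D3(BJ)/def2-SVP in the gas phase is 13.2 kcal/mol above the minimum at the reactant end of the path, with C1-C3 at 2.41 Å (bond order 0.11). The point at 95% of that stretch is not the path's end: its energy stands 24.1 kcal/mol above the minimum at the product end of the path. The step has a -10.9 kcal/mol reaction energy in electronic energy between the minima at the two ends of the path at B3LYP-D3(BJ)/def2-SVP in the gas phase. At this level the step runs further downhill than the rough balance that the forecaster expected.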